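I start from the drawing: `C[C:8](C)(/[CH:4]=[CH:6]/c1ccc(Cl)cc1)[O:5][C:2]#[N:7]>>C[C:8](C)=[CH:4][C@@H:6](c1ccc(Cl)cc1)[N:7]=[C:2]=[O:5]`.

The forecaster reasoned at once that a tertiary C8 could bear partial positive charge comfortably. I stop there and read the atoms for myself. C8 carries two methyl groups, O5 and C4. O5 is joined to C2, and C2 is joined to N7 by a triple bond. C4 and C6 share a double bond, and C6 carries the chlorophenyl ring. On the right, N7 sits on C6. C2 stands between N7 and O5, with a double bond to each. C8 and C4 now share the double bond. So N7-C6 forms and O5-C8 breaks. C2-O5 rises to a double bond. C8-C4 rises to a double bond. C4-C6 drops to a single bond. N7-C2 drops to a double bond. The reacting atoms form a ring of six atoms at the transition state.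

The step drawn here, read from left to right, is a [3,3]-sigmatropic rearrangement of an allylic cyanate or thiocyanate to an isocyanate or isothiocyanate.

Back to the forecaster. The forecaster reasoned that a tertiary C8 would make O5-C8 easy to stretch. It reasoned that this would push the transition state toward a polarized arrangement. Bond breaking should run ahead of bond forming there. The forecaster thought that C6 would help as well. A benzylic carbon with a chloroaryl ring should spread charge over the allylic fragment and tolerate a long contact to N7. The forecaster expected O5-C8 to be stretched a long way at the transition state and N7-C6 to be somewhat longer still.

Next, the energy. The forecaster reasoned that the cyanate group should be a good leaving fragment. It judged that the cumulated unit of the isocyanate should beat the triple bond and the alkyl-oxygen single bond of the cyanate. The step should therefore be strongly downhill. That drive and the charge-stabilizing substituents should hold the barrier down.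

One more matter, the position of the saddle point. Both partial bonds would stand away from their final values, and the step would run downhill. The forecaster concluded that the transition state would be central.

I turn to the calculation now and take one question at a time.

How high is the climb? For all that comes, energies are given in free energy (harmonic, 1 M) at ωB97M-V/def2-TZVP//B3LYP-D3(BJ)/def2-SVP in the gas phase and a barrier is counted from the reactant at its lowest located minimum, unless something else is named. The calculation gives a barrier of 14.3 kcal/mol at ωB97M-V/def2-TZVP//B3LYP-D3(BJ)/def2-SVP in the gas phase, in free energy (harmonic, 1 M), above the reactant at its lowest located minimum. The blind forecast of 21.0 kcal/mol for the barrier in free energy (harmonic, 1 M) above the reactant at its lowest located minimum at ωB97M-V/def2-TZVP//B3LYP-D3(BJ)/def2-SVP in the gas phase proved 6.7 kcal/mol too high. The step as a whole carries a -21.5 kcal/mol reaction energy at ωB97M-V/def2-TZVP//B3LYP-D3(BJ)/def2-SVP in the gas phase, in free energy (harmonic, 1 M), between the reactant and the product, each at its lowest located minimum.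

What does the saddle point look like? The optimised structure has a single imaginary frequency of 151i cm-1. I take the oxygen side now. The path opens with O5-C8 at 1.52 Å at the reactant end of the path. At the saddle point I find O5-C8 at 2.18 Å at the transition state. The forecast of 2.20 Å for O5-C8 proved 0.02 Å too long, which counts as a hit.

I cross to the nitrogen side. Here I read N7-C6 at 2.61 Å. The forecast of 2.35 Å for N7-C6 proved 0.26 Å too short. At the close of the path I find N7-C6 at 1.45 Å at the product end of the path.

Lengths are one measure, and I want a second. For the next stretch, the charges are IAO charges and the bond orders are of Wiberg's kind, in the IAO basis, at B3LYP-D3(BJ)/def2-SVP. The two bonds in the drawing's main change come out as O5-C8 with a bond order of 0.23 at the transition state and N7-C6 with a bond order of 0.12. Around C2 I see C2-O5 with a bond order of 1.52 and N7-C2 with a bond order of 2.39. Along the three-carbon chain I see C8-C4 with a bond order of 1.36 and C4-C6 with a bond order of 1.51.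

Now the two end atoms of the cyanate unit, one at a time. The path opens with O5 with a charge of -0.31 e at the reactant end of the path, and the saddle point has O5 with a charge of -0.44 e at the transition state. For the nitrogen, the path opens with N7 with a charge of -0.33 e at the reactant end of the path, and the saddle point has N7 with a charge of -0.45 e at the transition state.

How far has each bond come? O5-C8 stands at 71% of its change in bond order. N7-C6 stands at 12% of its change in bond order. O5-C8 is further along than N7-C6 at the transition state. The motion across the saddle point tells the same bonds apart: O5-C8 makes up 66% of the stretching of the two forming and breaking bonds in the imaginary mode, and N7-C6 makes up 34% of the stretching of the two forming and breaking bonds in the imaginary mode. Along the path N7-C6 lags behind O5-C8. The path runs in two stages through a single transition state, with no minimum between them.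

One question remains, the place of the saddle point on the path. On average the two forming and breaking bonds stand at 42% of their change in bond order at the transition state. The blind forecast that the transition state would be central holds: the transition state is central.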